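Seeing `C[CH:8]=[C:4]=O.O[C:2](O)=[O:7]>>C[CH:8]1[O:7][C:2](O)(O)[C:4]1=O`, the forecaster thought that the C8-C4 double bond would add across the C2-O7 double bond and close a four-membered ring. Partner A is `C[CH:8]=[C:4]=O`, which bears C4 and C8, and partner B is `[O:7]=[C:2](O)O`, which bears C2 and O7. As drawn, C4-C2 and C8-O7 are the two new bonds, while C8-C4 and C2-O7 each drop to a single bond. C8 carries the methyl group, C2 keeps its two hydroxyl groups, and C4 keeps its carbonyl oxygen in the product.

The forecaster reasoned that C4 and C2 were both electrophilic sites, so joining them should offer no strong complement. The forecaster argued that C8 was the nucleophilic end of partner A and would have to bond to an oxygen that was itself a donor. It reasoned that the two hydroxyl groups would make C2 somewhat less electrophilic. The forecaster concluded that the new four-membered ring, the two consumed pi bonds and this mismatch would all have to be paid for in the barrier. The forecaster expected both partial bonds to sit in an intermediate range at the saddle point, with C4-C2 slightly longer than C8-O7 since the carbon-carbon bond would end longer. The forecaster thought that pyramidalization of C2 and bending of partner A would already have to be done at the saddle point, and it concluded that the transition state would be central.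

Now the calculation: the level is ωB97M-V/def2-TZVP//B3LYP-D3(BJ)/def2-SVP in the gas phase and the energies are given in electronic energy, unless something else is named; a barrier is counted from the complex of the two partners. The path has a single stage. For the step as a whole the calculation gives a reaction energy of 15.2 kcal/mol in electronic energy between the minima at the two ends of the path at ωB97M-V/def2-TZVP//B3LYP-D3(BJ)/def2-SVP in the gas phase.

What does it cost to bend each partner into its saddle-point shape? The electronic distortion energy of partner A at B3LYP-D3(BJ)/def2-SVP in the gas phase, 25.4 kcal/mol, is smaller than that of partner B, 28.6 kcal/mol. Alongside these distortion costs stands an electronic interaction energy of 19.8 kcal/mol between the two distorted partners at the transition state at B3LYP-D3(BJ)/def2-SVP in the gas phase. On the orbital side, the gap from the HOMO of partner A to the LUMO of partner B at B3LYP-D3(BJ)/def2-SVP, 7.0 eV, and the gap from the HOMO of partner B to the LUMO of partner A at B3LYP-D3(BJ)/def2-SVP, 7.2 eV, are about the same.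

How high is the saddle point itself? With the saddle point and the minima on both sides kept as optimised at B3LYP-D3(BJ)/def2-SVP, the barrier in electronic energy above the complex of the two partners in the gas phase comes to 79.0 kcal/mol at B3LYP-D3(BJ)/def2-SVP, 84.4 kcal/mol at M06-2X/def2-TZVP and 80.6 kcal/mol at ωB97M-V/def2-TZVP. The blind forecast of 39.0 kcal/mol for the barrier in electronic energy above the complex of the two partners at ωB97M-V/def2-TZVP//B3LYP-D3(BJ)/def2-SVP in the gas phase lies 41.6 kcal/mol under the calculated value.

On to the geometry, carbon-carbon contact to begin with. The optimised structure has a C4-C2 distance of 1.87 Å at the transition state, against a C4-C2 distance of 1.56 Å at the product end of the path. The blind forecast of 2.05 Å for C4-C2 at the transition state is 0.18 Å longer than the calculated value.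

The carbon-oxygen contact comes next, with a C8-O7 distance of 2.15 Å, against a C8-O7 distance of 1.45 Å at the product end of the path. The blind forecast of 1.95 Å for C8-O7 at the transition state is 0.20 Å shorter than the calculated value.

How far have the bonds come at the saddle point? One convention to note for later: the charges are IAO charges and the bond orders are of Wiberg's kind, in the IAO basis, at B3LYP-D3(BJ)/def2-SVP. The bond order of C4-C2 at the transition state, 0.44, is larger than that of C8-O7, 0.23. The two bonds drawn double in the reactants show a bond order of 1.18 for C8-C4 at the transition state and a bond order of 1.26 for C2-O7. Between the partners, partner A has given up 0.25 e of charge at the transition state, and partner B has taken up 0.25 e of charge at the transition state. The methyl-bearing carbon carries -0.34 e on C8 at the reactant end of the path, and then 0.04 e on C8 at the transition state. In terms of progress, C4-C2 has covered 52% of the way to its product bond order, and C8-O7 has covered 25% of the way to its product bond order. On average the two forming bonds stand at 38% of their change in bond order, with a synchronicity of 0.64 at the transition state. The blind forecast that the transition state would be central does not hold: the transition state is early.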